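In `C[Si:1](C)(C)[C:5](c1ccc(Cl)cc1)=[O:3]>>C[Si:1](C)(C)[O:3][C:5]c1ccc(Cl)cc1`, Si1-O3 forms, Si1-C5 breaks and C5-O3 drops to a single bond: silicon leaves the carbon C5 for the oxygen O3 that is attached to that same carbon. The reactant is a carbonyl compound. Its carbonyl carbon C5 carries a double bond to O3 and two single bonds, one to silicon and one to a benzene ring. Si1 bears three methyl groups besides C5, which gives it four carbon substituents. O3 has C5 as its sole neighbour in the reactant. The benzene ring is joined to C5 through one ring carbon and carries a chlorine atom on the ring carbon opposite, in the para position. This is the only ring in the molecule. One molecule stands on each side of the arrow, the two are isomers, and neither carries a formal charge as drawn. The product is a carbene with a new silicon-oxygen link: O3 now bears Si1 and C5, and C5, which has no hydrogen, bears only O3 and the benzene ring, with two neighbours where the reactant gave it three.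

We have computed 48 reactions of this reaction's class ourselves and counted them into a card (a summary in numbers, counted over reactions of one class); as drawn, each of them is a 1,2-shift of silicon from carbon to oxygen in an acylsilane; all of them start from an acylsilane with three hydrogens or three methyl groups on silicon, or an acetylsilane with two hydrogens and a carbon group on silicon. The level is ωB97M-V/def2-TZVP//B3LYP-D3(BJ)/def2-SVP in the gas phase, the energies are electronic, and a barrier counts from the minimum at the reactant end of the path. The card's barriers have a median of 29.3 kcal/mol; eight of ten lie between 27.7 kcal/mol and 30.5 kcal/mol. Tried on its own members, each left out in turn, the median of the others misses the calculated barrier by 0.9 kcal/mol on the mean; 85% of these estimates lie within two kcal/mol. The other members' median gives this reaction 29.3 kcal/mol. This reaction's barrier from the calculation itself is 28.4 kcal/mol. That lies inside the span of the card's middle eight tenths. Estimate and calculation lie 0.9 kcal/mol apart, the estimate too high; on the mean the card errs by 0.9 kcal/mol, so this miss is about as large. At the saddle point, eight of ten of the card's reactions show Si1-O3 at 1.81 Å to 1.89 Å; estimate 1.84 Å, calculation 1.88 Å; eight of ten of the card's reactions show Si1-C5 at 2.04 Å to 2.09 Å; estimate 2.06 Å, calculation 2.04 Å.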